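Note to self on this hydrogen shift, so I can reconstruct it later. The forecaster could see the structures and the list of bonds that change, and it could see no number from the calculation. The step, with its labels, is `C=C/[C:5](OC)=[CH:1]\[CH:8]=[CH:2]/[CH3:3]>>C=C[C@@H:5](OC)/[CH:1]=[CH:8]\[CH:2]=[CH2:3]`.

Read the drawing along the chain C3, C2, C8, C1, C5. C3 is a methyl carbon and holds H3. C5 stands at the other end and carries a methoxy group and a vinyl group. H3-C3 breaks and H3-C5 forms. C3-C2 rises to a double bond, and C8-C1 rises to a double bond. C2-C8 drops to a single bond, and C1-C5 drops to a single bond. In the product C5 is a saturated carbon bearing the former H3, the methoxy group and the vinyl group.

The forecaster reasoned that this would be a concerted pericyclic hydrogen shift across the five carbons. It reasoned that the cis geometry about C2-C8 would bring the methyl group close to C5. The forecaster pictured the hydrogen roughly midway between the two end carbons. The forecaster argued that moving a hydrogen between two carbons that are not directly bonded would cost a good deal of energy. It also reasoned that the step would trade a fully conjugated triene for a diene plus an isolated double bond, and that this loss of conjugation would add to the barrier. The forecaster expected the two partial bonds to H3 to come out close to each other, with the breaking one to C3 slightly longer. It expected the transition state to be central, since the difference between those two bonds should stay small.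

Energies next. What follows is electronic energy at ωB97M-V/def2-TZVP on geometries from B3LYP-D3(BJ)/def2-SVP in the gas phase wherever nothing else is named, with each barrier counted from the reactant at its lowest located minimum. Starting from the two ends of the step, the calculation has a reaction energy in electronic energy between the separate, relaxed molecules of the two sides at ωB97M-V/def2-TZVP//B3LYP-D3(BJ)/def2-SVP in the gas phase that comes to 10.3 kcal/mol.

Then the climb between those ends, where the calculation gives a barrier of 45.2 kcal/mol in electronic energy above the reactant at its lowest located minimum at ωB97M-V/def2-TZVP//B3LYP-D3(BJ)/def2-SVP in the gas phase. The blind forecast of 38.0 kcal/mol for the barrier in electronic energy above the reactant at its lowest located minimum at ωB97M-V/def2-TZVP//B3LYP-D3(BJ)/def2-SVP in the gas phase was 7.2 kcal/mol too low.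

Now the geometry of the two bonds to the moving hydrogen. On the C3 side the path runs from H3-C3 measuring 1.10 Å at the reactant end of the path to H3-C3 measuring 1.45 Å at the transition state. The forecast of 1.44 Å for H3-C3 was 0.01 Å too short, which counts as a hit.

On the C5 side the optimised structures pair H3-C5 measuring 1.11 Å at the product end of the path with H3-C5 measuring 1.46 Å at the transition state. The forecast of 1.39 Å for H3-C5 was 0.07 Å too short, which counts as a hit.

What about the electrons? By bond order is meant the Wiberg bond order in the IAO basis, by charge the IAO charge, at B3LYP-D3(BJ)/def2-SVP. Take the moving hydrogen, where the path goes from H3 with a charge of 0.14 e at the reactant end of the path to H3 with a charge of 0.11 e at the transition state. At the carbon it comes from, the path goes from C3 with a charge of -0.38 e at the reactant end of the path to C3 with a charge of -0.33 e at the transition state. At the carbon it goes to, the path goes from C5 with a charge of 0.19 e at the reactant end of the path to C5 with a charge of 0.13 e at the transition state.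

Bond orders at the saddle region come next, with the hydrogen's two bonds in view: the structure has an H3-C3 bond order of 0.45 and an H3-C5 bond order of 0.44. Along the carbon chain there is a C3-C2 bond order of 1.44 beside a C8-C1 bond order of 1.55. The other two chain bonds show a C2-C8 bond order of 1.37 and a C1-C5 bond order of 1.22.

How far have the hydrogen's bonds come? H3-C3 has covered 53% of the way to its product bond order, and H3-C5 has covered 48% of the way to its product bond order. The two forming and breaking bonds have made 51% of their change in bond order on average. Along the path the bonds change in one stage, and along the path H3-C3 and H3-C5 change together.

On where the transition state lies along the path, the blind forecast that the transition state would be central holds: the saddle point is central.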